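In `COC(=O)[c:5]1nc[cH:2][n:1][n:9]1.c1cncc([C:4]#[CH:7])c1>>COC(=O)[c:5]1nc[cH:2][c:4](-c2cccnc2)[cH:7]1.[N:1]#[N:9]` you have two bonds to make, C5-C7 and C2-C4, and two to break, C5-N9 and N1-C2. The step drawn here, read from left to right, is a Diels-Alder reaction of a triazine or pyridazine with an alkyne in which dinitrogen leaves in the same kinetic step. From the saddle point the path followed at this level leads down to the aromatic ring and dinitrogen and passes the bicyclic adduct's geometry without stopping at a minimum.

What are the two molecules? The first, `COC(=O)[c:5]1nc[cH:2][n:1][n:9]1`, is the methyl ester of a triazine: a six-membered ring of three nitrogen atoms and three carbon atoms. Where do the reacting atoms sit in that ring? C5 and C2 stand opposite each other. One path between them runs through the neighbouring nitrogen atoms N9 and N1. The other runs through an unlabelled nitrogen, bonded to C5, and an unlabelled carbon with its hydrogen, bonded to C2. C5 carries the methyl ester group, and C2 carries a hydrogen.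

The second molecule, `[CH:7]#[C:4]c1cccnc1`, is a pyridine with an ethynyl group on the ring carbon once removed from the ring nitrogen. C4 is the alkyne carbon attached to that pyridine ring, and C7 is the terminal alkyne carbon, which carries a hydrogen. As drawn, C7-C4 is a triple bond.

What is new in `COC(=O)[c:5]1[cH:7][c:4](-c2cccnc2)[cH:2]cn1`? It has a new pyridine ring, built from C5, C7, C4, C2 and the two unlabelled atoms of the triazine, and the unlabelled nitrogen is now the ring nitrogen. In this ring, C5 bears the methyl ester group, C4 bears the original pyridine ring, and C7 and C2 each bear a hydrogen. N1 and N9 depart as `N#N`, joined by a triple bond.

The two barriers are taken from the separated molecules; one level serves throughout, B3LYP-D3(BJ)/def2-SVP, for geometries and harmonic frequencies too; free energies are for ideal gases at 1 atm each, 298.15 K; in this class two molecules meet at the saddle point. Zero-point energy, thermal enthalpy and entropy all change on the way up; the first two changes, and minus the temperature times the third, make the electronic barrier a free energy of activation. This step's barrier goes from 17.8 kcal/mol in electronic energy to 30.7 kcal/mol in free energy: by +12.9 kcal/mol. At the saddle point the two partners travel and tumble as one body; the free motion that is lost shows in the entropy term, +12.8 kcal/mol by itself. The class is counted over 40 steps: their median correction is +13.8 kcal/mol, and four in five of them fall between +12.2 kcal/mol and +14.7 kcal/mol; the step told here lies inside that range. On a further step of the class add 13.8 kcal/mol to the electronic barrier and keep a margin of 1.6 kcal/mol: that held in at least four of five counted steps. This step's own sum, 31.6 kcal/mol, misses the computed 30.7 kcal/mol by 0.9 kcal/mol: inside the margin.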